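`C[C:4]1=[CH:6][CH:3](C)[CH:9]=[N:7]1`

I start with the ring, and I keep it simple. Five atoms make it up: C4, C6, C3, C9 and N7. That is the whole skeleton of `C[C:4]1=[CH:6][CH:3](C)[CH:9]=[N:7]1`, and every bond that changes lies inside it. A methyl group sits on C4 and another on C3. C9 carries one hydrogen and is double-bonded to N7. C4 is double-bonded to C6.

Now the other end. The product is `C[C:4](=[N+:7]=[CH-:9])/[CH:6]=[CH:3]/C`. It is an open chain. The formal charges are plus on N7 and minus on C9. I compare the two drawings bond by bond.

C3-C9 breaks. That is the one cut, and it opens the ring. C3-C6 rises to a double bond. C4-C6 drops to a single bond. C4-N7 rises to a double bond. Four bonds, then, and one of them is a real scission. I commit to that list and move on.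

What is still open? How stretched is C3-C9 at the top of the path? Where along the stretch of change does the transition state lie? How high is the barrier? And does the ring open in one go or with a pause on the way?

I need conventions before any value. For bonds, the bond orders are of Wiberg's kind, in the IAO basis and the charges are IAO charges. For energies, the level is B3LYP-D3(BJ)/def2-SVP in the gas phase and the energies are given in electronic energy, unless something else is named; a barrier is counted from the minimum at the reactant end of the path.

I take the shape of the path as my starting question, and here the path runs in one stage. Good, I have no intermediate to look for.

Now I walk along it with my eye on the breaking bond. I pick a point in the middle of the stretch and look at the gap between C3 and C9. There, at 50% of the stretch of the path in which the bonds change the electronic energy at B3LYP-D3(BJ)/def2-SVP in the gas phase is 51.1 kcal/mol above the minimum at the reactant end of the path, with C3-C9 at 2.24 Å (bond order 0.48).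

Where does the bond cross its midpoint of change? The calculation gives that C3-C9 reaches half of its change at 46% of the stretch of the path in which the bonds change.

Next question: where is the top? According to the calculation, the transition state lies at 65% of that stretch. To place that on the scale of the bond changes, judged by how far the bond changes have come, the transition state is late.

I step past the top and look at the same gap again, to see where the two carbons stand on the product side. The calculation shows that at 74% of the stretch of the path in which the bonds change the electronic energy at B3LYP-D3(BJ)/def2-SVP in the gas phase is 52.5 kcal/mol above the minimum at the reactant end of the path, with C3-C9 at 2.53 Å (bond order 0.23).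

Now the height itself. For the ring opening the calculation gives a barrier in electronic energy above the minimum at the reactant end of the path at B3LYP-D3(BJ)/def2-SVP in the gas phase that comes to 53.1 kcal/mol. On the same geometries the calculation also gives a barrier in electronic energy above the minimum at the reactant end of the path at ωB97M-V/def2-TZVP//B3LYP-D3(BJ)/def2-SVP in the gas phase that comes to 59.7 kcal/mol.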